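Notes to self on `c1coc(/[CH:9]=[CH:8]/[CH:5]=[CH2:6])c1.O=C1C=CC(=O)[CH:2]=[C:7]1Br>>O=C1C=CC(=O)[C@H:2]2[C@@H:9](c3ccco3)[CH:8]=[CH:5][CH2:6][C@@:7]12Br`: two bonds form, C6-C7 and C9-C2. In the drawn structures C5-C8 rises to a double bond, while C6-C5, C8-C9 and C7-C2 each drop to a single bond. The step drawn here, read from left to right, is a Diels-Alder reaction.

Reading the partners: C6 is the methylene end of the open chain, and C9 at the other end of it carries the furan ring. C7 carries the bromine, C2 carries a hydrogen, and both sit in the six-membered ring with the two carbonyl groups. So the methylene end meets the bromine-bearing carbon, and the furan-bearing carbon meets C2. In the product, C2, C7, C6, C5, C8 and C9 make up a new six-membered ring, fused to the old one, and C5-C8 is its one carbon-carbon double bond.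

The saddle point is endo, with the reacting atoms in a ring of six atoms. It and the minima on both sides were optimised at B3LYP-D3(BJ)/def2-SVP in gas phase, and every other level below is a single point on those structures. How high is the barrier? How far apart do the levels put it? And what does each level say about the reaction energy?

For the numbers, here the level is B3LYP-D3(BJ)/def2-SVP in the gas phase, energies are told in electronic energy and a barrier is measured from the separated molecules, save where something else is named. The step starts with a 6.0 kcal/mol barrier at B3LYP-D3(BJ)/def2-SVP in the gas phase, in electronic energy, above the separated molecules. Swapping only the basis set, the same structures carry a 5.5 kcal/mol barrier at B3LYP-D3(BJ)/6-31G(d)//B3LYP-D3(BJ)/def2-SVP in the gas phase, in electronic energy, above the separated molecules. A second functional, on the basis set of the optimisation, comes to a 10.7 kcal/mol barrier at ωB97X-D/def2-SVP//B3LYP-D3(BJ)/def2-SVP in the gas phase, in electronic energy, above the separated molecules. That same functional on a new basis set gives a 15.6 kcal/mol barrier at ωB97X-D/def2-TZVP//B3LYP-D3(BJ)/def2-SVP in the gas phase, in electronic energy, above the separated molecules. A third functional, on that basis set, gives a 13.2 kcal/mol barrier at ωB97M-V/def2-TZVP//B3LYP-D3(BJ)/def2-SVP in the gas phase, in electronic energy, above the separated molecules.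

Now the reaction energies, taken in the same order. The geometry's own level gives a reaction energy of -38.7 kcal/mol at B3LYP-D3(BJ)/def2-SVP in the gas phase, in electronic energy, between the separate, relaxed molecules of the two sides. Next comes a reaction energy of -37.9 kcal/mol at B3LYP-D3(BJ)/6-31G(d)//B3LYP-D3(BJ)/def2-SVP in the gas phase, in electronic energy, between the separate, relaxed molecules of the two sides. The second functional has a reaction energy of -47.5 kcal/mol at ωB97X-D/def2-SVP//B3LYP-D3(BJ)/def2-SVP in the gas phase, in electronic energy, between the separate, relaxed molecules of the two sides on one basis set and a reaction energy of -38.2 kcal/mol at ωB97X-D/def2-TZVP//B3LYP-D3(BJ)/def2-SVP in the gas phase, in electronic energy, between the separate, relaxed molecules of the two sides on the other. The third functional has a reaction energy of -42.7 kcal/mol at ωB97M-V/def2-TZVP//B3LYP-D3(BJ)/def2-SVP in the gas phase, in electronic energy, between the separate, relaxed molecules of the two sides.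

Back to the barrier, each level now set against the geometry's own. In electronic energy in the gas phase, the change from B3LYP-D3(BJ)/def2-SVP to B3LYP-D3(BJ)/6-31G(d)//B3LYP-D3(BJ)/def2-SVP moves the barrier, counted from the separated molecules, by 0.5 kcal/mol: the two values count as about the same. For the second functional, in electronic energy in the gas phase, the change from B3LYP-D3(BJ)/def2-SVP to ωB97X-D/def2-SVP//B3LYP-D3(BJ)/def2-SVP raises the barrier, counted from the separated molecules, by 4.7 kcal/mol. With its other basis set, in electronic energy in the gas phase, the change from B3LYP-D3(BJ)/def2-SVP to ωB97X-D/def2-TZVP//B3LYP-D3(BJ)/def2-SVP raises the barrier, counted from the separated molecules, by 9.6 kcal/mol. And for the third functional, in electronic energy in the gas phase, the change from B3LYP-D3(BJ)/def2-SVP to ωB97M-V/def2-TZVP//B3LYP-D3(BJ)/def2-SVP raises the barrier, counted from the separated molecules, by 7.2 kcal/mol.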